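`C/[C:3]([N:1]=[N+:5]=[N-:6])=[N:8]\c1cccc(Cl)c1`

A methyl group sits on C3 and a chlorophenyl group, its chlorine meta to the ring carbon bonded to N8, sits on N8, in the reaction as drawn: `C/[C:3]([N:1]=[N+:5]=[N-:6])=[N:8]\c1cccc(Cl)c1>>C[c:3]1[n:1][n:5][n:6][n:8]1-c1cccc(Cl)c1`. As drawn, from left to right, this step is an azide-tetrazole ring closure.

What is the molecule on the left? It is an open chain. The azide group, running N1, N5, N6, hangs on the imine carbon C3, whose double bond goes to N8. N5 carries a formal positive charge and N6, the end of the chain, a formal negative charge.

What is the molecule on the right? It is a tetrazole: an uncharged five-membered ring of one carbon and four nitrogens.

Which bond is new on the product side? N8-N6 forms: the imine nitrogen joins the end nitrogen of the azide group, and this one new bond closes the ring.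

Which bond is gone? No bond breaks as drawn. What differs is the order of three bonds, read from a drawing of the ring with alternating single and double bonds: N8-C3 and N1-N5 each drop to a single bond, and C3-N1 rises to a double bond. The formal charges on N5 and N6 are gone on the right.

In this class one molecule becomes another; both reaction energies are taken between the reactant and the product, each at its lowest located minimum, the reactant side's energy being taken off the product side's; the level is B3LYP-D3(BJ)/def2-SVP in the gas phase, for geometries and harmonic frequencies too; free energies are for ideal gases at 298.15 K, each species at 1 atm. For this step the calculation gives a reaction energy of -10.9 kcal/mol in electronic energy and of -8.2 kcal/mol in free energy: its correction is +2.7 kcal/mol. The entropy term alone comes to +2.0 kcal/mol: as many molecules leave as entered, and what changes is mostly vibration; the remaining +0.7 kcal/mol of the correction comes from zero-point energy and thermal enthalpy. For the 14,077 computed steps of whatever class in which one molecule becomes another, the largest with 26 non-hydrogen atoms, the median of the corrections is 0.0 kcal/mol and four in five fall between -1.7 kcal/mol and +2.8 kcal/mol; so a step of no known class is estimated by its electronic reaction energy unchanged, with 2.8 kcal/mol as the margin. Narrowed to this class (401 counted steps) the median correction is +2.2 kcal/mol and four in five fall between +1.9 kcal/mol and +2.7 kcal/mol; this step lies at the upper end of that range. The reaction energy in free energy of a further step of this class is estimated by its electronic reaction energy plus 2.2 kcal/mol, the margin being 0.5 kcal/mol (how far that range reaches from its median); neither margin says how accurate a reaction energy is at this level: each measures the spread of the correction. Here the rule by the count of molecules leaves -10.9 kcal/mol as it stands, and the calculation gives -8.2 kcal/mol: a gap of 2.7 kcal/mol, inside that rule's margin of 2.8 kcal/mol. The class's rule, worked likewise: -10.9 kcal/mol plus 2.2 kcal/mol gives -8.7 kcal/mol, 0.5 kcal/mol from the computed -8.2 kcal/mol, inside the class's margin of 0.5 kcal/mol; on this step the class's rule is the closer of the two.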